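I start with `COC(OC)[C@@H:3]([C:4]#[CH:1])[O:2][CH:6]=[CH2:7]` and look at what sits where. C3 carries three things: the ethynyl group through C4, the vinyloxy group through O2, and the dimethoxymethyl group. C1 is a terminal alkyne carbon with one hydrogen. C7 is an unsubstituted methylene end. I count along the chain: C1, C4, C3, O2, C6, C7. Six atoms, and the ends can meet. I commit to that. C7-C1 forms. O2-C3 breaks. C6-O2 rises to a double bond, and C3-C4 rises to a double bond. C7-C6 drops to a single bond, and C1-C4 drops from a triple to a double bond. That leads to the allene aldehyde `COC(C=C=CCC=O)OC`, and the reacting atoms form a ring of six atoms at the transition state.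

How high is the climb? The forecaster reasoned that the barrier should come mainly from the reorganisation around the ring. It expected the alkyne to add some cost, since a linear unit would have to bend toward an allene. The forecaster judged that the acetal group on C3 would change the barrier hardly at all. For the reaction energy, the forecaster reasoned that the new carbonyl bond should pull the step down in energy. It expected the change from alkyne to allene to take some of that release back.

Now I need a convention: energies are given in electronic energy at ωB97M-V/def2-TZVP//B3LYP-D3(BJ)/def2-SVP in the gas phase, unless something else is named, and a barrier is counted from the reactant at its lowest located minimum. For this saddle point the calculation finds a barrier in electronic energy above the reactant at its lowest located minimum at ωB97M-V/def2-TZVP//B3LYP-D3(BJ)/def2-SVP in the gas phase that comes to 30.9 kcal/mol. On the height of the climb, the blind forecast of 28.0 kcal/mol for the barrier in electronic energy above the reactant at its lowest located minimum at ωB97M-V/def2-TZVP//B3LYP-D3(BJ)/def2-SVP in the gas phase came out 2.9 kcal/mol too low. Next I check the product side. The blind forecast of -14.0 kcal/mol for the reaction energy in electronic energy between the separate, relaxed molecules of the two sides at ωB97M-V/def2-TZVP//B3LYP-D3(BJ)/def2-SVP in the gas phase came out 7.0 kcal/mol too high. One saddle point, several answers: keeping the structures of the saddle point and of the minima on both sides as B3LYP-D3(BJ)/def2-SVP gave them, the barrier in electronic energy above the reactant at its lowest located minimum in the gas phase is 26.1 kcal/mol at B3LYP-D3(BJ)/def2-SVP, 25.7 kcal/mol at B3LYP/6-31G(d), 26.0 kcal/mol at B3LYP-D3(BJ)/def2-TZVP and 30.9 kcal/mol at ωB97M-V/def2-TZVP. I take the shifts one at a time. Set against B3LYP-D3(BJ)/def2-SVP, B3LYP/6-31G(d)//B3LYP-D3(BJ)/def2-SVP moves the barrier, counted from the reactant at its lowest located minimum, by 0.4 kcal/mol, which counts as about the same, both in electronic energy in the gas phase. With the other basis, set against B3LYP-D3(BJ)/def2-SVP, B3LYP-D3(BJ)/def2-TZVP//B3LYP-D3(BJ)/def2-SVP moves the barrier, counted from the reactant at its lowest located minimum, by 0.1 kcal/mol, which counts as about the same, both in electronic energy in the gas phase.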